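Start at the reactant end of the path, before any bond has started to change, with the whole change written out and the reacting atoms labelled: `C[Se@:7]([CH2:3][C:6](c1ccoc1)=[CH2:4])=[O:2]>>C[Se:7][O:2][CH2:4][C:6](c1ccoc1)=[CH2:3]`.

The step drawn here, read from left to right, is a [2,3]-sigmatropic rearrangement of an allylic sulfoxide or selenoxide (the Mislow-Evans type).

Read the left side the way you read a starting material on a synthesis plan. Se7 carries three groups: a methyl group, the oxygen O2 drawn with a double bond to it, and the methylene carbon C3. C3 is joined to C6, and C6 has a double bond to the other methylene carbon, C4. C4 carries two hydrogens and nothing else; C3 carries two hydrogens and the selenium. C6 also bears a furan ring, attached through a ring carbon that is not next to the ring oxygen. That ring has five atoms as drawn, four carbons and one oxygen. Apart from selenium, the furan ring is the one group on the three-carbon chain, and it stands on the middle carbon, C6, next to both C3 and C4.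

Now the right side. O2 is bonded to both C4 and Se7. Se7 keeps its methyl group and has no other neighbour. C3 is now a bare methylene end, double-bonded to C6, and the furan ring is still on C6. Se7 has a stereo mark in the reactant as drawn and none in the product.

The bookkeeping is short. One bond forms: C4-O2 is the new carbon-oxygen bond. One bond breaks: C3-Se7 is lost. Three further bonds stay in place and change order. C6-C3 rises to a double bond, C4-C6 drops to a single bond, and Se7-O2 drops to a single bond. For anyone planning a synthesis, the net change is easy to state: selenium leaves one end of the allyl unit, oxygen arrives at the other end, and that oxygen remains tied to selenium. At the saddle point the reacting atoms C3, C6, C4, O2 and Se7 form a ring of five atoms.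

A bond's progress is the share made of its change in Wiberg bond order from end to end of the path; the energies, electronic, in the gas phase, at B3LYP-D3(BJ)/def2-SVP, count from the minimum at the reactant end of the path.

The barrier comes to 9.3 kcal/mol, the reaction energy to -18.9 kcal/mol.

The saddle point in numbers: C4-O2 2.10 Å (bond order 0.34) and C3-Se7 2.48 Å (bond order 0.43).

At the saddle point the two forming and breaking bonds have come 39% of their way on the mean; its class, 96 steps computed alike, has a median of 45%, with eight of ten from 39% to 49%: this step lies at the lower edge of that span, within a point of its end.

These steps split at their median reaction energy, -10.2 kcal/mol: the more downhill half has its saddle points at a median of 43%, the other half at 47%: in this class the bonds have come less far at the saddle points of the more downhill steps; this step is of the more downhill half.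

Three classes computed alike, in the order of their median reaction energies, each with that median and with the median of how far the bonds have come at its saddle points: 143 steps of the kind a reduction of a carbonyl group by a borane (hydride from boron to carbon): -41.0 kcal/mol, 31%; this step's own class, 96 steps: -10.2 kcal/mol, 45%; 114 steps of the kind a retro-Diels-Alder loss of an alkene from a bicyclooctadiene to an arene: -5.2 kcal/mol, 51%.

Eight of ten or more of the steps of this step's class keep within 6 points of its median; allow for as much on a next step of the class; less far the more downhill that next step is. With the geometries unchanged, a better level, ωB97M-V/def2-TZVP, gives this step a barrier of 17.1 kcal/mol and a reaction energy of -14.7 kcal/mol. At ωB97M-V/def2-TZVP the median reaction energy for this step's class would be about -1 kcal/mol in place of -10.2 kcal/mol.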